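The forecaster saw the structures and the bonds that change, and it saw no number of the calculation. The step as drawn is `Fc1ccccc1[C:2]#[N+:5][S-:3].CO[C:1]#[CH:8]>>CO[c:1]1[c:2](-c2ccccc2F)[n:5][s:3][cH:8]1`. As drawn, from left to right, this step is a 1,3-dipolar cycloaddition of a nitrile sulfide to an alkyne. Partner A is `Fc1ccccc1[C:2]#[N+:5][S-:3]`, which bears C2, S3 and N5, and partner B is `[CH:8]#[C:1]OC`, which bears C1 and C8. In partner A the aryl-bearing carbon C2 stands at one end of the chain C2, N5, S3, and the fluorine stands on the ring position next to the one bonded to C2. In partner B the methoxy group stands on C1, and C8 carries the terminal hydrogen. Two bonds form, C2-C1 and S3-C8. The product holds a five-membered ring. In that ring C1 bears the methoxy group and C2 the fluorophenyl group, N5 is bonded to C2 and to S3, and C8 keeps its hydrogen.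

The forecaster thought the nitrile sulfide a fragile dipole of high energy. It reasoned from that reactive dipole and an electron-rich alkyne toward a figure for the barrier. The forecaster expected a strongly exothermic closure to the ring. It concluded that the transition state should be early. The forecaster pictured a carbon-sulfur bond as long by nature. It expected S3-C8 to stay the longer of the two forming distances at the transition state, with neither bond close to its final length.

For the energies of this step, barriers are counted from the separated molecules; unless something else is named they are given in electronic energy, in the gas phase, at ωB97M-V/def2-TZVP//B3LYP-D3(BJ)/def2-SVP. Across the whole step the calculation has a -92.7 kcal/mol reaction energy in electronic energy between the separate, relaxed molecules of the two sides at ωB97M-V/def2-TZVP//B3LYP-D3(BJ)/def2-SVP in the gas phase. On the geometries optimised at B3LYP-D3(BJ)/def2-SVP, the saddle point's and those of the minima on both sides, the barrier in electronic energy above the separated molecules in the gas phase comes to 7.9 kcal/mol at B3LYP-D3(BJ)/def2-SVP, 15.1 kcal/mol at B3LYP/6-31G(d), 7.8 kcal/mol at B3LYP-D3(BJ)/6-31G(d), 7.6 kcal/mol at PBE0-D3(BJ)/def2-SVP and 11.6 kcal/mol at ωB97M-V/def2-TZVP. The blind forecast of 14.0 kcal/mol for the barrier in electronic energy above the separated molecules at ωB97M-V/def2-TZVP//B3LYP-D3(BJ)/def2-SVP in the gas phase was 2.4 kcal/mol too high.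

In terms of the two deformed partners, the 13.6 kcal/mol of electronic energy to distort partner A, the 8.7 kcal/mol of electronic energy to distort partner B and the electronic interaction energy of -14.4 kcal/mol between them add up to the barrier of 7.9 kcal/mol in electronic energy above the separated molecules at B3LYP-D3(BJ)/def2-SVP in the gas phase. Two continuum treatments of the surroundings come next. For the first of them, going from the gas phase to the SMD (solvation model based on density) continuum model of acetonitrile at B3LYP-D3(BJ)/def2-SVP, in electronic energy, raises the barrier, counted from the separated molecules, by 2.8 kcal/mol. For the second, going from the gas phase to the SMD (solvation model based on density) continuum model of toluene at B3LYP-D3(BJ)/def2-SVP, in electronic energy, raises the barrier, counted from the separated molecules, by 2.0 kcal/mol. The frontier orbitals of the separate partners offer a comparison of another kind: the gap from the HOMO of partner A to the LUMO of partner B at B3LYP-D3(BJ)/def2-SVP, 7.2 eV, is larger than the gap from the HOMO of partner B to the LUMO of partner A at B3LYP-D3(BJ)/def2-SVP, 4.5 eV.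

The geometry of the saddle point is the next question. The structure carries a single imaginary frequency of 396i cm-1, and the path has a single stage. At the carbon-carbon contact the optimised structure has C2-C1 at 2.27 Å at the transition state. The forecast of 2.35 Å for C2-C1 was 0.08 Å too long, which counts as a hit. The sulfur contact comes in with S3-C8 at 2.77 Å. The forecast of 2.50 Å for S3-C8 was 0.27 Å too short. The end points of these two bonds are C2-C1 at 1.45 Å at the product end of the path and S3-C8 at 1.73 Å. Of the stretching of the two forming bonds in the imaginary mode, C2-C1 makes up 82%, and of the stretching of the two forming bonds in the imaginary mode, S3-C8 makes up 18%.

The distribution of electrons is the remaining matter. Bond orders are Wiberg bond orders in the IAO basis and charges are IAO charges, at B3LYP-D3(BJ)/def2-SVP. The sulfur atom carries a charge of -0.09 e on S3 at the reactant end of the path and then a charge of 0.04 e on S3 at the transition state. At the terminal carbon the values are a charge of -0.32 e on C8 at the reactant end of the path and a charge of -0.30 e on C8 at the transition state. Between the partners, partner A has given up 0.05 e of charge at the transition state, and partner B has taken up 0.05 e of charge at the transition state. Among the bonds of the reactants that change their order, the saddle point shows a C2-N5 bond order of 2.16 at the transition state and a C1-C8 bond order of 2.50. For the new bonds, the bond order of C2-C1 at the transition state, 0.23, and that of S3-C8, 0.23, are about the same.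

How far along the path does this structure stand? At the transition state, S3-C8 and C2-C1 are about equally far along, with a synchronicity of 1.00 at the transition state. The two forming bonds have made 19% of their change in bond order on average at the transition state. The blind forecast that the transition state would be early holds: the transition state is early.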